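The same saddle point seems to come with a whole row of barriers, so which number is the barrier of this step?

The ring of five atoms in which the bonds change is the place to begin, and the reaction as drawn shows it: `CS(=O)(=O)[N:3]=[N+:4]=[N-:2].CC(=O)N[CH:5]=[CH2:6]>>CC(=O)N[C@H:5]1[N:2]=[N:4][N:3](S(C)(=O)=O)[CH2:6]1`. Three of these atoms are the azide nitrogens N3, N4 and N2, and two are the alkene carbons C5 and C6. The step drawn here, read from left to right, is a 1,3-dipolar cycloaddition of an azide to an alkene. N3 carries the methanesulfonyl group, and C5 carries the nitrogen of the acetamide group. Two bonds form, N3-C6 and N2-C5. N3-N4 drops to a single bond, and C6-C5 drops to a single bond.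

How high is the saddle point on the way to this ring? In which kind of energy is its height taken, and from which zero? Let us fix one convention to start with: unless the sentence names something else, read every energy as electronic energy at ωB97M-V/def2-TZVP on geometries from B3LYP-D3(BJ)/def2-SVP in the gas phase and every barrier as measured from the separated molecules. In the calculation the climb to the saddle point comes out as a barrier of 21.3 kcal/mol at ωB97M-V/def2-TZVP//B3LYP-D3(BJ)/def2-SVP in the gas phase, in electronic energy, above the separated molecules.

Now walk through the kinds of energy, one at a time, starting from this bare electronic energy. Zero-point energy comes in next, and the step has a barrier of 22.8 kcal/mol at ωB97M-V/def2-TZVP//B3LYP-D3(BJ)/def2-SVP in the gas phase, in electronic energy with zero-point energy, above the separated molecules. The barrier, counted from the separated molecules, rises by 1.5 kcal/mol when electronic energy with zero-point energy takes the place of electronic energy at B3LYP-D3(BJ)/def2-SVP in the gas phase.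

The enthalpy of activation is the difference in enthalpy between the transition state and the starting point of the count. For this saddle point the calculation has a barrier of 22.1 kcal/mol at ωB97M-V/def2-TZVP//B3LYP-D3(BJ)/def2-SVP in the gas phase, in enthalpy, above the separated molecules. The barrier, counted from the separated molecules, moves by 0.8 kcal/mol when enthalpy takes the place of electronic energy at B3LYP-D3(BJ)/def2-SVP in the gas phase: the two values count as about the same.

Free energy is the next kind, and here the step has a barrier of 36.7 kcal/mol at ωB97M-V/def2-TZVP//B3LYP-D3(BJ)/def2-SVP in the gas phase, in free energy (harmonic, 1 atm), above the separated molecules. The barrier, counted from the separated molecules, rises by 15.4 kcal/mol when free energy (harmonic, 1 atm) takes the place of electronic energy at B3LYP-D3(BJ)/def2-SVP in the gas phase. The treatment of the low modes brings a barrier of 37.1 kcal/mol at ωB97M-V/def2-TZVP//B3LYP-D3(BJ)/def2-SVP in the gas phase, in free energy (low modes after Grimme, 1 atm), above the separated molecules. Last among the kinds comes the standard state. The harmonic treatment brings a barrier of 34.8 kcal/mol at ωB97M-V/def2-TZVP//B3LYP-D3(BJ)/def2-SVP in the gas phase, in free energy (harmonic, 1 M), above the separated molecules, and the low-mode treatment brings a barrier of 35.2 kcal/mol at ωB97M-V/def2-TZVP//B3LYP-D3(BJ)/def2-SVP in the gas phase, in free energy (low modes after Grimme, 1 M), above the separated molecules.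

From where is the barrier counted? A second starting point brings a barrier of 27.1 kcal/mol at ωB97M-V/def2-TZVP//B3LYP-D3(BJ)/def2-SVP in the gas phase, in electronic energy, above the complex of the two partners. For free energy the same saddle point has a barrier of 30.0 kcal/mol at ωB97M-V/def2-TZVP//B3LYP-D3(BJ)/def2-SVP in the gas phase, in free energy (harmonic, 1 atm), above the complex of the two partners. Counted from the complex of the two partners the barrier in electronic energy at B3LYP-D3(BJ)/def2-SVP in the gas phase is 9.9 kcal/mol higher than counted from the separated molecules. Keep basis-set superposition in mind: with a double-zeta basis, partners that sit close use each other's basis functions, so the complex and the saddle point both come out a few kcal/mol too low relative to the separated molecules.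

What remains is where the step leads, the closed ring of N2, N4, N3, C6 and C5. The step has a reaction energy of -17.0 kcal/mol at B3LYP-D3(BJ)/def2-SVP in the gas phase, in electronic energy, between the minima at the two ends of the path. The path shows a reaction energy of -23.3 kcal/mol at ωB97M-V/def2-TZVP//B3LYP-D3(BJ)/def2-SVP in the gas phase, in electronic energy, between the minima at the two ends of the path.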